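`c1(C(=O)O)c2ccc(cc2sc1)N1CCC(CO[CH2:3][c:4]2[c:7]([n:5]oc2C2CC2)-[c:2]2[cH:6]ccc[c:8]2[F:9])(F)CC1`

Start with the bond C7-C2, which joins the isoxazole ring to the benzene ring that bears F9.

`c1(C(=O)O)c2ccc(cc2sc1)N1CCC(CO[CH2:3][c:4]2[c:7]([n:5]oc2C2CC2)-[c:2]2[cH:6]ccc[c:8]2[F:9])(F)CC1`

No bond forms or breaks: this is the passage of two joined aromatic rings through one plane. What sits beside that bond? Next to the axis, C4 bears a methylene carbon, N5 is bare, C8 bears a fluorine and C6 bears a hydrogen. The source of the geometries and energies is the neural network potential OrbMol v2. Which atoms meet on the way through? Going through the plane brings C4 past C6 and N5 past C8. A second flat form, C4 beside C8, was left out.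

The forecaster judged this arrangement the milder of the flat forms, because the methylene faced a hydrogen and the fluorine faced the nitrogen, whereas the alternative pushed fluorine into the methylene. Even this form carried penalties, the forecaster reasoned: H6 pressed against the methylene on C4, though the wide exterior angles of the isoxazole eased that contact, and F9 sat beside the lone pair on N5, adding electrostatic repulsion rather than attraction. Flattening also gained some conjugation between the rings, which offset part of the cost. The forecaster pictured the methylene turning until its hydrogens straddled H6, the ether chain swinging out of the plane, and the bonds at C7 and C2 bending a little within it. The minimum was therefore judged clearly twisted but not perpendicular, a compromise between the contacts at the axis and the remaining conjugation. The barrier was put at a modest height, and the distant fluoropiperidine and benzothiophene acid were given no part in it.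

What did the calculation find? In the starting form the angle between the two ring planes is about 40°, at the top of the barrier 1°, in the final form about 35°. For the twist at the start the forecast came to 50°, about 10° too wide. The potential aims to copy ωB97M-V/def2-TZVPD. How do the flanking atoms meet? At the top of the barrier, where C4 meets C6, H3···H6 is down to 2.08 Å, and on the edge where N5 faces C8, the closest contact at the top of the barrier is N5···F9 at 2.61 Å. What of the skeleton? The dihedral angle C4-C7-C2-C8 measures 178° at the top of the barrier. The angle C7-C2-C6 runs from 120° through 121° at the top of the barrier to 120°. C7-C2 comes to 1.48 Å at the top of the barrier, against 1.48 Å in the starting form and 1.47 Å in the final form. Gas-phase electronic energy is meant, measured from the starting minimum. How much does the passage cost? The turn needs a barrier of 2.8 kcal/mol. The path began from a single initial conformer. For the barrier the forecast stood at 3.0 kcal/mol, 0.2 kcal/mol too high. Counted from the start, the final form is 1.7 kcal/mol higher. From there the molecule meets a barrier of 1.1 kcal/mol for the way back.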